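`C[C:4]#[CH:5].C1CCC([S:1][OH:8])C1>>C/[CH:4]=[CH:5]/[S@:1](C1CCCC1)=[O:8]`

`C[C:4]#[CH:5].c1cc([S:1][OH:8])ccn1>>C/[CH:4]=[CH:5]/[S@:1](c1ccncc1)=[O:8]`

Each of the two reactions drawn here, read from left to right, is a syn addition of a sulfenic acid to an alkyne over five centres, giving the vinyl sulfoxide.

The single change between the two reactions is the group on S1: a cyclopentyl group in the cyclopentyl member, a 4-pyridyl group in the 4-pyridyl member. The cyclopentyl group is a saturated ring of five carbons. The 4-pyridyl group is a six-membered ring of five carbons and one nitrogen, joined to sulfur through the carbon opposite that nitrogen. Each group sits directly on S1, a reacting atom, and S1 is where a new bond forms. The rest of the drawing is shared. The alkyne in both members is propyne, with the methyl group on C4 and a terminal hydrogen on C5. The other partner is a sulfenic acid: S1 carries the group and O8, and O8 carries H8. Two bonds form and one breaks, all in the same step: O8-H8 breaks, C4-H8 forms at the methyl-bearing carbon, and C5-S1 forms at the terminal carbon. C4-C5, a triple bond in propyne, is a double bond in the product, and S1-O8 goes from a single to a double bond. The product of the cyclopentyl member is a sulfoxide with S1 bound to O8, C5 and the cyclopentyl group; that of the 4-pyridyl member has the 4-pyridyl group in that place.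

Which barrier is the lower is said only for gaps over 1.0 kcal/mol; the barriers are told in electronic energy, in the gas phase; one set of geometries, from B3LYP-D3(BJ)/def2-SVP, serves both levels; for either member a barrier is the height above the separated molecules.

For the cyclopentyl member the barrier at B3LYP/def2-SVP is 16.4 kcal/mol, for the 4-pyridyl member it is 17.9 kcal/mol, a gap of 1.5 kcal/mol with the cyclopentyl member as the lower.

At B3LYP-D3(BJ)/def2-SVP, the cyclopentyl member has a barrier of 11.1 kcal/mol and the 4-pyridyl member one of 12.4 kcal/mol: the cyclopentyl member has the lower one, by 1.3 kcal/mol.

Going from B3LYP/def2-SVP to B3LYP-D3(BJ)/def2-SVP, the barrier of the cyclopentyl member moves by -5.3 kcal/mol, that of the 4-pyridyl member by -5.5 kcal/mol; the gap, the 4-pyridyl member's barrier less the cyclopentyl member's, goes from +1.5 kcal/mol to +1.3 kcal/mol: a move of 0.2 kcal/mol.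

Across 212 counted pairs of 169 reactions in this class, the sizes of the moves have these medians: 6.9 kcal/mol for a barrier, 0.5 kcal/mol for a gap; for eight of ten gaps the move is 1.2 kcal/mol or less; 98 of the pairs have a gap that is called at B3LYP/def2-SVP: at B3LYP-D3(BJ)/def2-SVP the order is kept in 79 of these, turned round in none and too close to call in 19; the count holds this pair too.

With a further pair of the class in view, the gap at B3LYP/def2-SVP carries over to B3LYP-D3(BJ)/def2-SVP as it is, within 1.2 kcal/mol in eight cases of ten; a single barrier is another matter: its median move, 6.9 kcal/mol, is at least twice the gap's, 0.5 kcal/mol; none of these numbers says how accurate either level is.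

With 0.2 kcal/mol, the move of this pair's gap lies within the 1.2 kcal/mol that eight of ten keep; the pair's order holds: the cyclopentyl member has the lower barrier at B3LYP/def2-SVP and at B3LYP-D3(BJ)/def2-SVP.

How often such an estimate holds was counted on some computed cases of the class; for further cases it may hold less often.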